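On seeing `O=c1ccn([C@H]2[C@H](O)[C@@]([C@@H](CO)O2)(C[C:7]#[CH:5])O)c([nH]1)=O.[N+:9](=[N-:4])=[N:2]Cc1ccc(cc1)F>>C([C@@]1([C@@H](CO)O[C@@H](n2ccc([nH]c2=O)=O)[C@@H]1O)O)[c:7]1[cH:5][n:2]([n:9][n:4]1)Cc1ccc(F)cc1`, the forecaster reasoned that a methylene group between the fluorinated ring and the azide should leave the azide's reactivity nearly unchanged. The forecaster was given the drawings, the bonds that change, the method and the questions, but no number. It reasoned that the methylene link on C7 would offer little electronic activation of the alkyne. The forecaster judged that the hydroxyl groups and the nucleoside would sit away from the reacting atoms and should have little direct effect. The forecaster thought that the alkyne had nothing stored up to give back early, and it reasoned that the step would have to pay for bending both the azide and the alkyne. The forecaster concluded that the barrier should be that of an unactivated pair of partners. The forecaster pictured some attraction between the two partners and assumed that part of it would be lost on reaching the reactive arrangement. It judged that this should push the barrier slightly upward.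

The forecaster then turned to the two new bonds. The forecaster thought that the terminal nitrogen N4 would be open to attack and would carry much of the azide's end-atom character. It expected the bond from N4 to C7 to be the more advanced of the two, despite the substituent on C7. The forecaster reasoned that the benzyl group would encumber N2, and it expected C5-N2 to be the longer bond at the saddle point.

As drawn, the step is a cycloaddition of an azide to a terminal alkyne that gives the 1,4-triazole. In the product, C5 is bonded to N2 and C7 to N4, and the substrate and the azide are joined through a new ring.

OrbMol v2 (a neural network potential) yielded the coordinates and energies. The potential was fitted to ωB97M-V/def2-TZVPD. A small network taught on similar steps at the potential's target DFT level corrected both geometries and energies. The energies below keep to the setting: gas-phase electronic energy, with barriers measured from the partners' complex.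

Now for the height of the step. For the climb, the calculation finds a barrier that comes to 27.2 kcal/mol. The blind guess of 24.0 kcal/mol for the barrier ended up 3.2 kcal/mol too low. The overall balance of the step is a -68.0 kcal/mol reaction energy from one end of the path to the other. A single conformer and arrangement of the partners was followed, and a lower one is not ruled out.

Next comes the bonding in the saddle point itself. For this picture, Wiberg bond orders and charges were computed with GFN2-xTB. The two new links show a C5-N2 bond order of 0.29 in the transition structure and a C7-N4 bond order of 0.28. The bond between the alkyne carbons has a C5-C7 bond order of 2.55. The azide chain has an N2-N9 bond order of 1.46 and an N9-N4 bond order of 2.09.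

The product gives the finished ring bonds, with C5-N2 at 1.35 Å at the end of the path and C7-N4 measuring 1.36 Å at the product end of the path.

Back to the geometry of the saddle point. The optimised structure has C5-N2 at 2.08 Å at the saddle. The guess of 2.18 Å for C5-N2 lay 0.10 Å too long. Next comes C7-N4 measuring 2.14 Å in the transition state. The guess of 2.07 Å for C7-N4 turned out 0.07 Å too short.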